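The pyridine ring of `CC(=O)Oc1c[n:6]cc(C)c1` has six atoms. Two ring carbons flank N6, and both bear hydrogen; the next ring carbons carry a methyl group on one side and an ester group joined through oxygen on the other. In `C[C:8](=[O:5])[O:9][OH:1]` the terminal oxygen O1 bears H1 and is bonded to O9, and O9 is bonded to C8, which carries a methyl group and the double-bonded O5. The whole change as drawn is `CC(=O)Oc1cc(C)c[n:6]c1.C[C:8](=[O:5])[O:9][OH:1]>>CC(=O)Oc1cc(C)c[n+:6]([O-:1])c1.C[C:8]([OH:5])=[O:9]`. The step drawn here, read from left to right, is an oxidation of a pyridine at nitrogen to its N-oxide by a peracid. Reading across the arrow, N6-O1 forms and H1-O5 forms, while O1-H1 breaks and O1-O9 breaks. On the acid side O9-C8 gains double-bond character and C8-O5 drops to a single bond. The products are `CC(=O)Oc1cc(C)c[n+]([O-])c1` and `CC(=O)O`.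

The forecaster reasoned that the methyl group would help N6 slightly and that the ester group would slightly hinder it. It concluded that the two effects would nearly cancel, so that the ring should behave like a plain pyridine. It judged the oxygen-oxygen bond to be weak and already polarized, and it thought that the shift of H1 would stabilise the departing acid. Those two features should keep the barrier down. The forecaster expected the reaction energy to be set by the loss of a weak oxygen-oxygen bond and the gain of a strong nitrogen-oxygen bond. It expected the transfer of hydrogen between the oxygens to cost little, and it concluded that the step should run strongly downhill.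

How high, then, is the saddle point? For the discussion that comes next, here the level is ωB97M-V/def2-TZVP//B3LYP-D3(BJ)/def2-SVP in the gas phase, energies are told in electronic energy and a barrier is measured from the separated molecules, save where something else is named. The calculation finds a barrier of 22.8 kcal/mol above the separated molecules, in electronic energy at ωB97M-V/def2-TZVP//B3LYP-D3(BJ)/def2-SVP in the gas phase. The blind forecast of 18.0 kcal/mol for the barrier in electronic energy above the separated molecules at ωB97M-V/def2-TZVP//B3LYP-D3(BJ)/def2-SVP in the gas phase came out 4.8 kcal/mol too low.

That figure is one of several for the same saddle point. Zero-point energy is the vibrational energy that a molecule keeps even in its lowest vibrational state. Counting that term gives a barrier of 22.5 kcal/mol above the separated molecules, in electronic energy with zero-point energy at ωB97M-V/def2-TZVP//B3LYP-D3(BJ)/def2-SVP in the gas phase. Enthalpy comes next, with a barrier of 22.7 kcal/mol above the separated molecules, in enthalpy at ωB97M-V/def2-TZVP//B3LYP-D3(BJ)/def2-SVP in the gas phase. The next kind of energy brings a barrier of 33.2 kcal/mol above the separated molecules, in free energy (harmonic, 1 atm) at ωB97M-V/def2-TZVP//B3LYP-D3(BJ)/def2-SVP in the gas phase. A separate treatment of the low modes gives a barrier of 35.0 kcal/mol above the separated molecules, in free energy (low modes after Grimme, 1 atm) at ωB97M-V/def2-TZVP//B3LYP-D3(BJ)/def2-SVP in the gas phase. A change of standard state gives a barrier of 31.3 kcal/mol above the separated molecules, in free energy (harmonic, 1 M) at ωB97M-V/def2-TZVP//B3LYP-D3(BJ)/def2-SVP in the gas phase. With both changes in place, the saddle point stands at a barrier of 33.1 kcal/mol above the separated molecules, in free energy (low modes after Grimme, 1 M) at ωB97M-V/def2-TZVP//B3LYP-D3(BJ)/def2-SVP in the gas phase.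

The geometries can also be kept while the method changes. Keeping the structures of the saddle point and of the minima on both sides as B3LYP-D3(BJ)/def2-SVP gave them, the barrier in electronic energy above the separated molecules in the gas phase is 12.4 kcal/mol at B3LYP-D3(BJ)/def2-SVP, 15.1 kcal/mol at B3LYP/6-31G(d), 26.5 kcal/mol at M06-2X/def2-TZVP, 20.9 kcal/mol at ωB97X-D/def2-SVP and 22.8 kcal/mol at ωB97M-V/def2-TZVP. Set against the source of the geometries, going from B3LYP-D3(BJ)/def2-SVP to B3LYP/6-31G(d)//B3LYP-D3(BJ)/def2-SVP, in electronic energy in the gas phase, raises the barrier, counted from the separated molecules, by 2.7 kcal/mol. Likewise, going from B3LYP-D3(BJ)/def2-SVP to ωB97X-D/def2-SVP//B3LYP-D3(BJ)/def2-SVP, in electronic energy in the gas phase, raises the barrier, counted from the separated molecules, by 8.5 kcal/mol. In the same comparison, going from B3LYP-D3(BJ)/def2-SVP to M06-2X/def2-TZVP//B3LYP-D3(BJ)/def2-SVP, in electronic energy in the gas phase, raises the barrier, counted from the separated molecules, by 14.1 kcal/mol.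

The step leads on to the products. The path ends with a -26.5 kcal/mol reaction energy between the minima at the two ends of the path, in electronic energy at ωB97M-V/def2-TZVP//B3LYP-D3(BJ)/def2-SVP in the gas phase. The geometry method gives a -28.5 kcal/mol reaction energy between the minima at the two ends of the path, in electronic energy at B3LYP-D3(BJ)/def2-SVP in the gas phase. The separate molecules show a -21.2 kcal/mol reaction energy between the separate, relaxed molecules of the two sides, in electronic energy at ωB97M-V/def2-TZVP//B3LYP-D3(BJ)/def2-SVP in the gas phase. The blind forecast of -36.0 kcal/mol for the reaction energy in electronic energy between the separate, relaxed molecules of the two sides at ωB97M-V/def2-TZVP//B3LYP-D3(BJ)/def2-SVP in the gas phase came out 14.8 kcal/mol too low.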